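`C[C@:2]1([CH:8]=O)[CH:6]=[CH:9][CH:4]=[C:5]1c1ccc([N+](=O)[O-])cc1`

A methyl group and a formyl group share one ring carbon, C2, and a para-nitrophenyl group stands on its neighbour C5, in the step `C[C@:2]1([CH:8]=O)[CH:6]=[CH:9][CH:4]=[C:5]1c1ccc([N+](=O)[O-])cc1>>C[C:2]1=[C:5](c2ccc([N+](=O)[O-])cc2)[CH:4]=[CH:9][C@@H:6]1[CH:8]=O`.

As drawn, from left to right, this step is a [1,5]-sigmatropic shift of an acyl group around a cyclopentadiene ring.

What is the reactant? Its ring has five carbons, C2, C6, C9, C4 and C5, in that order. C2 is the one saturated ring carbon, and its four carbon neighbours are the methyl carbon, the formyl carbon C8 and the ring atoms C5 and C6. The drawn double bonds are C6-C9 and C4-C5. C6, C9 and C4 each carry one hydrogen, and C5 carries the aryl group. On that aryl ring the nitro group stands para to the link to C5, and the aryl ring takes part in none of the bond changes.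

Where does the formyl group go? It leaves C2 and arrives at C6, the ring neighbour of C2 that carries a hydrogen. C8-C2 breaks and C8-C6 forms. C8 keeps its oxygen and its hydrogen.

What becomes of the ring bonds? Four of them change order, and the drawings show each change. C2-C5 rises to a double bond, and C9-C4 rises to a double bond. C6-C9 drops to a single bond, and C4-C5 drops to a single bond.

What is new in the product? In `C[C:2]1=[C:5](c2ccc([N+](=O)[O-])cc2)[CH:4]=[CH:9][C@@H:6]1[CH:8]=O` the saturated ring carbon is C6, which now bears its hydrogen and the formyl group. C2 now bears the methyl group as its one substituent, on a double bond to the aryl-bearing C5. The stereocentre drawn at C2 in the reactant stands at C6 in the product.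

In this class one molecule passes through the saddle point; level, geometries and harmonic frequencies: B3LYP-D3(BJ)/def2-SVP; an ideal gas, 298.15 K, 1 atm; barriers count from the reactant at its lowest located minimum.

Added here are the changes in zero-point energy and thermal enthalpy and the entropy term, which is minus the temperature times the change in entropy.

A correction of -0.7 kcal/mol leads from 15.3 kcal/mol in electronic energy to 14.6 kcal/mol in free energy.

In the 145 reactions counted for this class the median correction is -0.6 kcal/mol, four in five from -1.4 kcal/mol to +0.1 kcal/mol; here it lies inside that range.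

Taking 0.6 kcal/mol off the electronic barrier of each of these reactions gave the one in free energy to within 0.8 kcal/mol in at least four cases in five: the margin to keep.

15.3 kcal/mol less 0.6 kcal/mol leaves 14.7 kcal/mol; computed: 14.6 kcal/mol; the gap, 0.1 kcal/mol, lies inside the margin.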